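Here is what the forecaster saw: `c1cc2ccc([c:9]([O-:8])c2nc1C)C(=O)NCc1ccc(C)cc1.[CH3:1][Cl:3]>>[c:9]1(c(ccc2c1nc(C)cc2)C(=O)NCc1ccc(cc1)C)[O:8][CH3:1].[Cl-:3]`. The forecaster reasoned that O8 would attack C1 from the back and that chloride would leave.

I read the drawing for myself now. The substrate is an anion, and its negative charge stands on O8. O8 is bonded to C9. The ring carbon next to C9 carries the carboxamide group. In the chloromethane, C1 bears three hydrogens and Cl3. Two bonds change as drawn: O8-C1 forms and C1-Cl3 breaks. As drawn, the step is an SN2 attack on an alkyl halide by an aryloxide.

Now the forecaster's reasoning, one step at a time. The forecaster reasoned that a charged attacker would be drawn to the chloromethane. It expected that attraction to pull the saddle point down. The forecaster thought the charge on O8 would spread into the quinoline ring and the carboxamide group. It argued that the amide hydrogen and the ring nitrogen would stabilize the anion further. That stabilization should be partly lost as the oxygen commits to C1. The forecaster judged the anion a weaker nucleophile than plain phenoxide. It concluded that the saddle point should lie above the reactants.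

The geometry came next in that reasoning. The forecaster expected a moderately exothermic step. It reasoned that the stabilized oxygen would hold a methyl group not much better than chloride would. The forecaster inferred a fairly central saddle point from this. It expected C1-Cl3 to be stretched and O8-C1 to stay longer than a finished ether bond.

I commit to that forecast as it stands and go to the calculation. I need an energy now. The measure is gas-phase electronic energy, from the separated molecules, except where stated. The source of both energies and geometries is OrbMol v2 (a neural network potential).

The height of the saddle point is my first question. The calculation shows a barrier of 11.5 kcal/mol. The blind forecast of 9.0 kcal/mol for the barrier proved 2.5 kcal/mol too low. A single initial conformer lies behind the barrier.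

Next I ask what the bonds look like at the saddle point. Bond orders (Wiberg) and charges were taken from GFN2-xTB. The optimised structure shows an O8-C1 bond order of 0.47 in the transition structure beside a C1-Cl3 bond order of 0.38. On the ring side of the oxygen I find a C9-O8 bond order of 1.28.

I turn to the lengths, and I take the carbon-chlorine bond now. The computed structures give C1-Cl3 measuring 1.81 Å at the reactant end and C1-Cl3 at 2.38 Å in the transition structure. The guess of 2.17 Å for C1-Cl3 came out 0.21 Å too short.

One bond remains, the new carbon-oxygen bond. In the calculation I read O8-C1 at 1.45 Å in the path's last minimum and O8-C1 at 1.89 Å at the transition state. The guess of 1.93 Å for O8-C1 lay 0.04 Å too long. The potential imitates ωB97M-V with def2-TZVPD.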